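`C[C:7]1=[CH:11][CH2:9][CH:8]=[C:10](c2cccc(F)c2)[CH2:5]1`

A: C5 sits between C7, which carries the methyl group, and C10, which carries the fluorophenyl group. C9 lies across the six-membered ring, between C8 and C11, and those two carry only hydrogen. H5 stands on C5 and H9 on C9.

B: Write out the step.

A: It runs `C[C:7]1=[CH:11][CH2:9][CH:8]=[C:10](c2cccc(F)c2)[CH2:5]1>>C[c:7]1[cH:11][cH:9][cH:8][c:10](-c2cccc(F)c2)[cH:5]1.[H][H]`.

A: As drawn, from left to right, this step is a loss of dihydrogen from a cyclohexa-1,4-diene to an arene.

B: Which bonds are marked?

A: H9-H5 forms, H9-C9 breaks and C5-H5 breaks.

B: What would one expect from the structures alone?

A: The forecaster reasoned that two carbon-hydrogen bonds would have to stretch before the hydrogen-hydrogen bond and the new ring paid back, so the step should be costly.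

B: Would the two substituted sides of the ring differ?

A: The forecaster argued that the substituents differentiate weakly, so any asymmetry should be too small to count as an ordering. The two carbon-hydrogen bonds should stretch in concert as the hydrogen-hydrogen bond forms.

B: Would one stage do, or might something hide along the path?

A: The forecaster expected a single transition state with no hidden intermediate or second stage.

B: And where should the saddle point sit?

A: The forecaster expected it near the middle because the hydrogen-hydrogen contact would still have to be made.

B: Now the calculation. What are its terms?

A: Energies are given in electronic energy at B3LYP-D3(BJ)/def2-SVP in the gas phase, unless something else is named, and a barrier is counted from the minimum at the reactant end of the path. The charges are IAO charges and the bond orders are of Wiberg's kind, in the IAO basis.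

B: Look at H9-H5, H9-C9 and C5-H5. Where do they stand near the start of the stretch?

A: At 2% of the stretch of the path in which the bonds change the electronic energy at B3LYP-D3(BJ)/def2-SVP in the gas phase is 20.8 kcal/mol above the minimum at the reactant end of the path, with H9-H5 at 1.62 Å (bond order 0.04), H9-C9 at 1.15 Å (0.86), C5-H5 at 1.14 Å (0.87).

B: How high is the top of the climb?

A: The climb comes out as a barrier in electronic energy above the minimum at the reactant end of the path at B3LYP-D3(BJ)/def2-SVP in the gas phase that comes to 46.3 kcal/mol. Beside it stands a barrier in electronic energy above the minimum at the reactant end of the path at ωB97M-V/def2-TZVP//B3LYP-D3(BJ)/def2-SVP in the gas phase that comes to 50.0 kcal/mol. On the height, the blind forecast of 44.0 kcal/mol for the barrier in electronic energy above the minimum at the reactant end of the path at B3LYP-D3(BJ)/def2-SVP in the gas phase was 2.3 kcal/mol too low.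

B: Where does the transition state lie?

A: The transition state lies at 36% of the stretch of the path in which the bonds change. The blind forecast that the transition state would be central holds: judged by how far the bond changes have come, the transition state is central.

B: Do H9-C9 and C5-H5 change together or one after the other?

A: Along the path H9-C9 and C5-H5 change together. For the sequence of bond changes, the blind forecast that the two bonds would change together along the path is left without a verdict here.

B: And the shape of the path?

A: The forecast that the path would run in one stage holds: the path runs in one stage.

B: Where do H9-H5, H9-C9 and C5-H5 stand on the far side of the saddle point?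

A: At 74% of the stretch of the path in which the bonds change the electronic energy at B3LYP-D3(BJ)/def2-SVP in the gas phase is 32.2 kcal/mol above the minimum at the reactant end of the path, with H9-H5 at 0.78 Å (bond order 0.86), H9-C9 at 1.92 Å (0.09), C5-H5 at 1.89 Å (0.10). At 74% of that stretch the path is not yet at its end: the energy there lies 33.7 kcal/mol above the minimum at the product end of the path. The calculation gives a -1.5 kcal/mol reaction energy in electronic energy between the minima at the two ends of the path at B3LYP-D3(BJ)/def2-SVP in the gas phase.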